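Start with the drawing, and with the groups that sit on the reacting atoms in `[H]/N=[C:3](/N)[O:2]/[N:9]=[N:1]/[H]>>[H]/N=[C:3](N)\[N+:9](=[N:1]/[H])[O-:2]`. In this step a carbon-nitrogen bond forms and a carbon-oxygen bond breaks; the steps of its class, steps that start from one molecule, taken from two public data sets and computed anew, all share this pattern of bonds between the same elements. Of a structure only the changing bonds, and which of them have an atom in common, decide on membership; 10 non-hydrogen atoms is the largest member's size.

What do you see at C3? It carries an imino group, a double bond to a nitrogen that bears one hydrogen, and it carries an amino group as well. Its third neighbour is O2. And what sits on O2? This oxygen has two neighbours, C3 and N9, and it joins the carbon centre to a chain of two nitrogens. N9 has a double bond to N1, and N1 bears one hydrogen. You are looking at one open-chain molecule, with no ring anywhere in the drawing.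

Which bonds have to change? Follow the chain from C3: O2 comes next, and N9 stands two bonds away. The C3-O2 bond breaks and the C3-N9 bond forms, both in the same step. At the saddle point, three of the four labelled atoms form a ring, and the fourth lies outside it. What is new in the product? C3 now bears N9 in place of O2. N9 has three neighbours and a formal positive charge, and O2 is a terminal oxygen on N9 with a formal negative charge.

The geometries come from B3LYP-D3(BJ)/def2-SVP; the barriers, electronic energies in the gas phase, count from the minimum at the reactant end of the path. This step's barrier reads 58.0 kcal/mol at M06-2X/def2-TZVP and 56.1 kcal/mol at ωB97M-V/def2-TZVP, a move by -1.9 kcal/mol. Its class, 120 steps computed alike, has a median of -2.3 kcal/mol for that change, with eight of ten from -3.1 kcal/mol to -0.2 kcal/mol: this step lies inside that span. Take the barrier at M06-2X/def2-TZVP of a next step computed alike and add the median of its class; the barrier at ωB97M-V/def2-TZVP should lie within 2.1 kcal/mol of that: the sum lay that near in eight of ten or more of the steps counted. Left as it stands, this step's 58.0 kcal/mol at M06-2X/def2-TZVP lies 1.9 kcal/mol from its barrier at ωB97M-V/def2-TZVP; the sum with the median, 55.7 kcal/mol, is 0.4 kcal/mol off, within the allowance. This step belongs to the 120 steps counted.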